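At the reactant end of the path stand two separate molecules. One is a six-membered ring with three nitrogen atoms and three carbon atoms, each carbon bearing one hydrogen. The other is an alkene with a nitro group on one carbon and a trifluoromethyl group on the other. The step as drawn is `[cH:11]1[cH:5][n:8][n:2][cH:10][n:6]1.O=[N+]([O-])/[CH:4]=[CH:7]/C(F)(F)F>>O=[N+]([O-])[C@H:4]1[C@H:10]2[N:2]=[N:8][C@H:5]([CH:11]=[N:6]2)[C@@H:7]1C(F)(F)F`. As drawn, from left to right, this step is a Diels-Alder reaction of an azine with an alkene or allene.

Reading the labels around the ring gives the sequence C11, C5, N8, N2, C10, N6 and back to C11. C5 and C10 are thus separated by two atoms on either side of the ring. In the alkene, C4 carries the nitro group and C7 carries the trifluoromethyl group. Two bonds form, C5-C7 and C10-C4, so the alkene carbons span the ring from C5 to C10. In the drawn product, C5 and C10 are linked through N8 and N2, through C11 and N6, and through C7 and C4. N8-N2 and C11-N6 are double bonds there, and C7-C4 drops to a single bond. C5-N8, N2-C10, C11-C5 and C10-N6 are all single bonds in the product. Each of the four carbons C4, C5, C7 and C10 carries one hydrogen and is a stereocentre in the drawn product.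

To follow this change along the path, two conventions are needed. Here, energies are given in electronic energy at B3LYP-D3(BJ)/def2-SVP in the gas phase and a barrier is counted from the complex of the two partners, unless something else is named. In addition, bond orders are Wiberg bond orders in the IAO basis.

The distances to look at are C5-C7 and C10-C4. In the calculation, the point at 5% of the stretch of the path in which the bonds change has an electronic energy at B3LYP-D3(BJ)/def2-SVP in the gas phase of 10.1 kcal/mol above the complex of the two partners, with 2.61 Å for C5-C7 (bond order 0.06), 2.63 Å for C10-C4 (0.05).

Where on the path does the transition state lie? 54% of the stretch of the path in which the bonds change lies before the transition state. How high is the transition state? The calculation finds a barrier that comes to 22.0 kcal/mol above the complex of the two partners, in electronic energy at B3LYP-D3(BJ)/def2-SVP in the gas phase. Beside it stands a barrier that comes to 24.2 kcal/mol above the complex of the two partners, in electronic energy at ωB97M-V/def2-TZVP//B3LYP-D3(BJ)/def2-SVP in the gas phase.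

What is the character of the transition state in terms of the two forming bonds? At the transition state the two forming bonds stand, on average, at 41% of their change in bond order; under 40% counts as early and over 60% as late, so it is central; the per cent of the stretch measures something else, the place on the way. The path has a single stage.

Then C5-C7 and C10-C4 are again the bonds to look at. Along the computed path, the point at 74% of the stretch of the path in which the bonds change has an electronic energy at B3LYP-D3(BJ)/def2-SVP in the gas phase of 14.9 kcal/mol above the complex of the two partners, with 1.89 Å for C5-C7 (bond order 0.69), 1.95 Å for C10-C4 (0.64).

The point at 74% of that stretch is not the path's end: its energy stands 26.4 kcal/mol above the minimum at the product end of the path. The computed step has a -11.5 kcal/mol reaction energy between the minima at the two ends of the path, in electronic energy at B3LYP-D3(BJ)/def2-SVP in the gas phase. For steps of this kind the more reliable ωB97M-V/def2-TZVP puts the reaction energy about 6 kcal/mol lower than B3LYP-D3(BJ)/def2-SVP does, which would make it about -18 kcal/mol for this step.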